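How high is the barrier of this step, and from where should I count it?

Start with the drawing: `C1CC1[N+:7](=[CH2:6])[O-:8].Brc1ccc([C:5]#[CH:3])cc1>>Brc1ccc([C:5]2=[CH:3][CH2:6][N:7](C3CC3)[O:8]2)cc1`. In the first molecule N7 carries the cyclopropyl group, a positive formal charge, the oxygen O8 with its negative charge, and a double bond to the methylene carbon C6. In the alkyne, C5 bears the bromophenyl group and C3 bears a hydrogen. Two bonds form, C6-C3 and O8-C5. C6-N7 drops to a single bond, and C3-C5 is drawn double in the product. The product holds a five-membered ring. The step drawn here, read from left to right, is a 1,3-dipolar cycloaddition of a nitrone to an alkyne.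

What would one expect from these structures alone? The forecaster reasoned that the linear alkyne must bend substantially on its way to the saddle point. It thought this bending cost would push the barrier above those of nitrone additions to alkenes. The reaction energy should be strongly negative, since a pi bond of the alkyne and the carbon-nitrogen pi bond of the nitrone would be traded for two new sigma bonds. The forecaster reasoned that lost delocalization in the nitrone would temper this gain.

Now for the numbers, and a barrier needs its setting named. The setting, unless another is named: electronic energy, ωB97M-V/def2-TZVP//B3LYP-D3(BJ)/def2-SVP, the gas phase, with a barrier measured from the separated molecules. The climb comes out as a barrier of 12.8 kcal/mol at ωB97M-V/def2-TZVP//B3LYP-D3(BJ)/def2-SVP in the gas phase, in electronic energy, above the separated molecules. The blind forecast of 18.0 kcal/mol for the barrier in electronic energy above the separated molecules at ωB97M-V/def2-TZVP//B3LYP-D3(BJ)/def2-SVP in the gas phase turned out 5.2 kcal/mol too high.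

The count can also begin elsewhere. The minimum at the reactant end of the path is the complex of the two partners, a starting point of its own. From there the saddle point stands at a barrier of 18.0 kcal/mol at ωB97M-V/def2-TZVP//B3LYP-D3(BJ)/def2-SVP in the gas phase, in electronic energy, above the complex of the two partners. Counted from the complex of the two partners the barrier in electronic energy at B3LYP-D3(BJ)/def2-SVP in the gas phase is 7.3 kcal/mol higher than counted from the separated molecules. Keep basis-set superposition in mind: with a double-zeta basis, partners that sit close use each other's basis functions, so the complex and the saddle point both come out a few kcal/mol too low relative to the separated molecules.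

Next, keep the structures and change the method. Keeping the structures of the saddle point and of the minima on both sides as B3LYP-D3(BJ)/def2-SVP gave them, the barrier in electronic energy above the separated molecules in the gas phase is 6.8 kcal/mol at B3LYP-D3(BJ)/def2-SVP, 5.8 kcal/mol at B3LYP-D3(BJ)/6-31G(d), 14.0 kcal/mol at M06-2X/def2-TZVP, 5.4 kcal/mol at PBE0-D3(BJ)/def2-SVP and 12.8 kcal/mol at ωB97M-V/def2-TZVP. Now follow two moves away from the level that produced the geometries. From B3LYP-D3(BJ)/def2-SVP to M06-2X/def2-TZVP//B3LYP-D3(BJ)/def2-SVP the barrier, counted from the separated molecules, rises by 7.2 kcal/mol; both barriers are in electronic energy in the gas phase. From B3LYP-D3(BJ)/def2-SVP to PBE0-D3(BJ)/def2-SVP//B3LYP-D3(BJ)/def2-SVP the barrier, counted from the separated molecules, falls by 1.4 kcal/mol; both barriers are in electronic energy in the gas phase.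

Where does the step lead? The path shows a -41.1 kcal/mol reaction energy at B3LYP-D3(BJ)/def2-SVP in the gas phase, in electronic energy, between the minima at the two ends of the path. The same path has a -44.0 kcal/mol reaction energy at ωB97M-V/def2-TZVP//B3LYP-D3(BJ)/def2-SVP in the gas phase, in electronic energy, between the minima at the two ends of the path. The two sides show a -52.5 kcal/mol reaction energy at ωB97M-V/def2-TZVP//B3LYP-D3(BJ)/def2-SVP in the gas phase, in electronic energy, between the separate, relaxed molecules of the two sides. The blind forecast of -36.0 kcal/mol for the reaction energy in electronic energy between the separate, relaxed molecules of the two sides at ωB97M-V/def2-TZVP//B3LYP-D3(BJ)/def2-SVP in the gas phase turned out 16.5 kcal/mol too high.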